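What can be read off the drawing before any number is asked for? The reactant `CC(C)C/[CH:9]=[CH:6]/[O:4][CH2:2][CH:5]=[CH2:8]` carries an isobutyl group on C9, one end of the double bond C9-C6. C6 is bound to the oxygen O4, and O4 is bound to the methylene carbon C2. C2 sits next to the vinyl unit made of C5 and the terminal methylene C8. The product `CC(C)C[C@@H:9]([CH2:8][CH:5]=[CH2:2])[CH:6]=[O:4]` has an aldehyde group at C6 and an allyl group on C9, which is now a stereocentre. Comparing the two drawings, C9-C8 forms and O4-C2 breaks. C6-O4 rises to a double bond, and so does C2-C5. C9-C6 drops to a single bond, and so does C5-C8. The reacting atoms form a ring of six atoms at the transition state, in the chair shape.

What would one say from the structures alone? The forecaster reasoned that the shift of the six atoms would pass over a single transition state with no intermediate. It expected the step to be downhill, since a carbonyl group would be gained. The forecaster judged that both bonds would have to change substantially before the top, so the transition state should be central. The forecaster argued that the electronegative oxygen and the allyl fragment would make the loosening of O4-C2 cheap, so that this bond should change before C9-C8. It thought that the alkyl group on C9 would add little acceleration, so the barrier should stay close to that of the unsubstituted system.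

A sceptic now needs conventions before numbers. For the energies, energies are given in electronic energy at B3LYP-D3(BJ)/def2-SVP in the gas phase, unless something else is named, and a barrier is counted from the minimum at the reactant end of the path. For the bonds, by bond order is meant the Wiberg bond order in the IAO basis.

Where do the two ends of the six-atom chain stand at the start of the bond changes, and what has been paid by then? In the calculation, 4% into the stretch of the path in which the bonds change, the electronic energy at B3LYP-D3(BJ)/def2-SVP in the gas phase stands at 12.6 kcal/mol above the minimum at the reactant end of the path; C9-C8 is 2.66 Å long (bond order 0.05), O4-C2 is 1.48 Å long (0.88).

How high is the top? The path passes over a 25.2 kcal/mol barrier in electronic energy above the minimum at the reactant end of the path at B3LYP-D3(BJ)/def2-SVP in the gas phase. A single-point energy on the same geometries yields a 30.3 kcal/mol barrier in electronic energy above the minimum at the reactant end of the path at ωB97M-V/def2-TZVP//B3LYP-D3(BJ)/def2-SVP in the gas phase. On the height: the blind forecast of 27.0 kcal/mol for the barrier in electronic energy above the minimum at the reactant end of the path at B3LYP-D3(BJ)/def2-SVP in the gas phase lies 1.8 kcal/mol over the calculated value and counts as a hit.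

Where along the stretch does that top lie? The computed path says that the transition state comes at 40% of the stretch of the path in which the bonds change. The blind forecast that the transition state would be central holds: judged by how far the bond changes have come, the transition state is central.

What is left to look at is the product end, with the carbon-carbon contact and the carbon-oxygen separation once the changes are over. There, 100% into the stretch of the path in which the bonds change, the electronic energy at B3LYP-D3(BJ)/def2-SVP in the gas phase stands at 3.3 kcal/mol below the minimum at the reactant end of the path; C9-C8 is 1.65 Å long (bond order 0.90), O4-C2 is 2.48 Å long (0.03).

Does anything interrupt the path between these two ends? As to its shape, the blind forecast that the path would run in one stage holds: along the path the bonds change in one stage.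

And which of the two bonds moves when? The calculation offers two markers: O4-C2 reaches half of its change at 38% of the stretch of the path in which the bonds change, and C9-C8 reaches half of its change at 55% of that stretch. Regarding the sequence, the blind forecast that O4-C2 would change before C9-C8 along the path has the numbers leaning in its favour: they put O4-C2 ahead, though not by enough on every measure for a firm call.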